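How far along its path does the saddle point of this step lie, and how does that stand among the steps of its class?

Begin with the groups at the reacting atoms, which can be read straight from the drawing: `O=c1o[cH:7][cH:9][c:5](C(F)(F)F)[cH:6]1.CS[C:3]#[CH:1]>>CS[C:3]1=[CH:1][C@H:6]2C(=O)O[C@@H:7]1[CH:9]=[C:5]2C(F)(F)F`. The step drawn here, read from left to right, is a Diels-Alder reaction of a 2-pyrone with an alkyne.

The pyrone `O=c1[cH:6][c:5](C(F)(F)F)[cH:9][cH:7]o1` is a six-membered ring of five carbons and one oxygen. Walk round it from the ring oxygen: C7, C9, C5, C6, then the carbonyl carbon, which closes back to that oxygen. C7 carries one hydrogen and is bonded directly to the ring oxygen. C6 also carries one hydrogen and stands between the carbonyl carbon and C5. C5 bears the trifluoromethyl group, and that places the group on the atom next to C6. C9, with one hydrogen, links C5 to C7.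

The alkyne `[CH:1]#[C:3]SC` has two different ends. C3 bears a methylthio group through its sulfur atom, and C1 is the terminal carbon with one hydrogen.

Now pair the atoms. The bond C6-C1 forms and the bond C7-C3 forms. The terminal carbon of the alkyne joins the ring atom beside the carbonyl carbon, and the sulfur-bearing carbon joins the ring atom beside the ring oxygen.

The other changes can be read from the product `CS[C:3]1=[CH:1][C@H:6]2C(=O)O[C@@H:7]1[CH:9]=[C:5]2C(F)(F)F`. The triple bond C1-C3 of the alkyne is a double bond there, with the methylthio group still on C3. In the pyrone ring, C5-C9 rises to a double bond, while C6-C5 drops to a single bond and C9-C7 drops to a single bond. The trifluoromethyl group stays on C5, now a carbon of that double bond.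

C6 and C7 become the two bridgeheads. Three bridges of two atoms each join them: C1 and C3 in one, C5 and C9 in another, and the carbonyl carbon and the ring oxygen in a third. C6 keeps its hydrogen and C7 keeps its hydrogen, and the product holds every atom of both reactants.

How far a bond has come means the share that it has made of its change in Wiberg bond order between the path's two ends; energies are electronic, at B3LYP-D3(BJ)/def2-SVP, in the gas phase, counted from the complex of the two partners. 23.0 kcal/mol is the barrier, -34.1 kcal/mol the reaction energy. At the saddle point C6-C1 measures 2.18 Å (bond order 0.35) and C7-C3 measures 2.31 Å (bond order 0.29). The 157 steps of its class, computed alike, have a median of 33% for how far the two forming bonds have come at the saddle point, and eight of ten lie between 31% and 35%; here it is 32% on the mean: this step lies at the lower edge of that span, within a point of its end. These steps split at their median reaction energy, -31.9 kcal/mol: the more downhill half has its saddle points at a median of 32%, the other half at 34%: in this class the bonds have come less far at the saddle points of the more downhill steps; this step is of the more downhill half. Three classes computed alike, in the order of their median reaction energies, each with that median and with the median of how far the bonds have come at its saddle points: 54 steps of the kind a 1,3-dipolar cycloaddition of a nitrile imine to a carbonyl group: -42.9 kcal/mol, 26%; this step's own class, 157 steps: -31.9 kcal/mol, 33%; 83 steps of the kind a loss of dihydrogen from a cyclohexa-1,4-diene to an arene: -2.6 kcal/mol, 48%. Within 2 points of the median of this step's class: there lie eight of ten or more of its steps, and so much a next step of the class has to allow for; less far the more downhill that next step is.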